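`O=[N+]([O-])/[CH:9]=[CH:8]/[CH:4]=[CH2:7].N#C/[CH:5]=[CH:6]/C#N`

Start with the bonds, class. Two new bonds have to be made: C7-C5 forms and C9-C6 forms. You can read the rest off the drawings. In the diene `O=[N+]([O-])/[CH:9]=[CH:8]/[CH:4]=[CH2:7]` the bonds C7-C4 and C8-C9 are drawn double, and each drops to a single bond. Between them, C4-C8 rises to a double bond. In the partner `N#C/[CH:5]=[CH:6]/C#N`, which carries a cyano group on either carbon, C5-C6 drops to a single bond. The nitro group stands on C9. What comes out? A cyclohexene, `N#C[C@@H]1[C@@H](C#N)CC=C[C@@H]1[N+](=O)[O-]`, with the nitro group and the two cyano groups on neighbouring ring carbons. At the saddle point the reacting atoms form a ring of six atoms.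

The saddle point and the minima on both sides were optimised at B3LYP-D3(BJ)/def2-SVP, and each other level is a single point on those structures. Before any energy you need the convention: unless something else is named, an energy here is an electronic energy at B3LYP-D3(BJ)/def2-SVP in the gas phase, and a barrier is counted from the separated molecules.

Now the questions. How high is the barrier of this step? And what happens to that number when you hand the same structures to another level?

Take the shifts one level at a time, beginning with the same name minus its correction term: going from B3LYP-D3(BJ)/def2-SVP to B3LYP/def2-SVP//B3LYP-D3(BJ)/def2-SVP, in electronic energy in the gas phase, raises the barrier, counted from the separated molecules, by 11.2 kcal/mol. Next in the row, going from B3LYP-D3(BJ)/def2-SVP to M06-2X/6-31G(d)//B3LYP-D3(BJ)/def2-SVP, in electronic energy in the gas phase, raises the barrier, counted from the separated molecules, by 1.9 kcal/mol. Keep that name and change the basis set, and going from B3LYP-D3(BJ)/def2-SVP to M06-2X/def2-TZVP//B3LYP-D3(BJ)/def2-SVP, in electronic energy in the gas phase, raises the barrier, counted from the separated molecules, by 5.2 kcal/mol. What about the third family? There, going from B3LYP-D3(BJ)/def2-SVP to PBE0-D3(BJ)/def2-SVP//B3LYP-D3(BJ)/def2-SVP, in electronic energy in the gas phase, lowers the barrier, counted from the separated molecules, by 2.0 kcal/mol. With its other basis set, going from B3LYP-D3(BJ)/def2-SVP to PBE0-D3(BJ)/def2-TZVP//B3LYP-D3(BJ)/def2-SVP, in electronic energy in the gas phase, moves the barrier, counted from the separated molecules, by 0.9 kcal/mol, which counts as about the same.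

You have the shifts in your notes; now write the barriers themselves beside them, in the same order of levels. For this cycloaddition, with the saddle point and the minima on both sides kept as optimised at B3LYP-D3(BJ)/def2-SVP, the barrier in electronic energy above the separated molecules in the gas phase comes to 13.5 kcal/mol at B3LYP-D3(BJ)/def2-SVP, 24.7 kcal/mol at B3LYP/def2-SVP, 15.5 kcal/mol at M06-2X/6-31G(d), 18.8 kcal/mol at M06-2X/def2-TZVP, 11.5 kcal/mol at PBE0-D3(BJ)/def2-SVP and 14.4 kcal/mol at PBE0-D3(BJ)/def2-TZVP.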